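`C[C@@:1]1([NH2:7])C[C@@H:6]1[CH:2]=O`

Four bonds carry this step. N7-C2 forms, C6-C2 breaks, C1-N7 breaks, and C1-C6 rises to a double bond. The whole change is `C[C@@:1]1([NH2:7])C[C@@H:6]1[CH:2]=O>>C[C:1]1=[CH:6]C1.O=[CH:2][NH2:7]`.

What do the drawn structures say about the starting material? In `C[C@@:1]1([NH2:7])C[C@@H:6]1[CH:2]=O` a three-membered carbon ring holds C1 and C6 side by side. C1 bears a methyl group and the amino nitrogen N7. C6 bears the aldehyde carbon C2.

What has to happen to these groups? The nitrogen leaves C1 and the aldehyde carbon leaves C6, and the two join each other. They depart as `NC=O`, and the ring that stays is `C[C:1]1=[CH:6]C1`, with its double bond between C1 and C6.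

Which atoms take part at the saddle point? C1, N7, C2 and C6 are the reacting atoms, and at the transition state they form a ring of four.

How is the energy counted? For everything below, the level is B3LYP-D3(BJ)/def2-SVP in the gas phase and the energies are given in electronic energy, unless something else is named; a barrier is counted from the minimum at the reactant end of the path.

How high is the barrier, and what does each of the other levels give for it on the same set of stationary points? According to the calculations, the barrier in electronic energy above the minimum at the reactant end of the path in the gas phase, always with the saddle point and the minima on both sides as optimised at B3LYP-D3(BJ)/def2-SVP, comes to 74.0 kcal/mol at B3LYP-D3(BJ)/def2-SVP, 74.4 kcal/mol at B3LYP/def2-SVP, 77.4 kcal/mol at M06-2X/def2-TZVP and 77.6 kcal/mol at ωB97M-V/def2-TZVP.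

What does the step cost between its two ends? The geometry's own level yields a reaction energy in electronic energy between the minima at the two ends of the path at B3LYP-D3(BJ)/def2-SVP in the gas phase that comes to 28.7 kcal/mol. Leaving the dispersion term out, one finds a reaction energy in electronic energy between the minima at the two ends of the path at B3LYP/def2-SVP//B3LYP-D3(BJ)/def2-SVP in the gas phase that comes to 26.7 kcal/mol. The third level returns a reaction energy in electronic energy between the minima at the two ends of the path at M06-2X/def2-TZVP//B3LYP-D3(BJ)/def2-SVP in the gas phase that comes to 29.0 kcal/mol. The fourth comes out with a reaction energy in electronic energy between the minima at the two ends of the path at ωB97M-V/def2-TZVP//B3LYP-D3(BJ)/def2-SVP in the gas phase that comes to 30.4 kcal/mol.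

How does the barrier differ from that of the geometry's own level, taking the levels in the same order? For the first of them, in electronic energy in the gas phase, the change from B3LYP-D3(BJ)/def2-SVP to B3LYP/def2-SVP//B3LYP-D3(BJ)/def2-SVP moves the barrier, counted from the minimum at the reactant end of the path, by 0.5 kcal/mol, which counts as about the same. For the next, in electronic energy in the gas phase, the change from B3LYP-D3(BJ)/def2-SVP to M06-2X/def2-TZVP//B3LYP-D3(BJ)/def2-SVP raises the barrier, counted from the minimum at the reactant end of the path, by 3.4 kcal/mol. For the remaining one, in electronic energy in the gas phase, the change from B3LYP-D3(BJ)/def2-SVP to ωB97M-V/def2-TZVP//B3LYP-D3(BJ)/def2-SVP raises the barrier, counted from the minimum at the reactant end of the path, by 3.6 kcal/mol.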